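How high is the barrier when the boron of this compound moves from one end of its three-carbon chain to the other, and what do the bonds do on the way?

Let us begin with the drawing: `Clc1cccc(/[CH:6]=[CH:5]/[CH2:1][B:8]2OCCO2)c1>>Clc1cccc([C@@H:6]([CH:5]=[CH2:1])[B:8]2OCCO2)c1`. On the left, C1 is a methylene carbon that carries B8. The boron atom belongs to a five-membered ring made of boron, two oxygens and two carbons. C5 stands next to C1 and is joined by a double bond to C6, and C6 carries the chloroaryl ring. On the right, B8 sits on C6, beside that same ring, and C1 is the methylene end of a double bond to C5.

As drawn, from left to right, this step is a 1,3-borotropic shift of an allylboron compound.

Reading the two sides against each other, the B8-C6 bond forms and the B8-C1 bond breaks, while C1-C5 rises to a double bond and C5-C6 drops to a single bond.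

Now think as somebody with only these structures in hand. One would expect the lone pairs of the ring oxygens to donate into the empty orbital on boron. The forecaster reasoned that this would blunt the Lewis acidity of boron and make the bridged transition state hard to reach. The conjugation of the C5-C6 double bond with the ring would be lost, and the forecaster judged that the benzylic position would repay this only in part. The forecaster concluded that the step should be uphill and the transition state late. It inferred that B8-C1 would change before B8-C6 because the step should be uphill. It expected the path to run in one stage.

Now to the calculation: the level is B3LYP-D3(BJ)/def2-SVP in the gas phase and the energies are given in electronic energy, unless something else is named; a barrier is counted from the minimum at the reactant end of the path. The bond orders are of Wiberg's kind, in the IAO basis.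

Take B8 and its two carbons, C6 and C1, and follow them along the path. 26% into the stretch of the path in which the bonds change, the electronic energy at B3LYP-D3(BJ)/def2-SVP in the gas phase stands at 30.1 kcal/mol above the minimum at the reactant end of the path; B8-C6 is 2.19 Å long (bond order 0.20), B8-C1 is 1.63 Å long (0.80).

Where does the transition state lie on this stretch? The transition state comes at 51% of the stretch of the path in which the bonds change. The blind forecast that the transition state would be late does not hold: judged by how far the bond changes have come, the transition state is central.

At that saddle point the calculation gives a 41.9 kcal/mol barrier in electronic energy above the minimum at the reactant end of the path at B3LYP-D3(BJ)/def2-SVP in the gas phase. Right beside it stands a 40.3 kcal/mol barrier in electronic energy above the minimum at the reactant end of the path at ωB97M-V/def2-TZVP//B3LYP-D3(BJ)/def2-SVP in the gas phase. As for the height of the climb, the blind forecast of 37.0 kcal/mol for the barrier in electronic energy above the minimum at the reactant end of the path at B3LYP-D3(BJ)/def2-SVP in the gas phase was 4.9 kcal/mol too low.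

Do B8-C6 and B8-C1 change together or one after the other? B8-C6 is half changed at 49% of the stretch of the path in which the bonds change, and B8-C1 is half changed at 48% of that stretch. The blind forecast that B8-C1 would change before B8-C6 along the path stays open: the calculation does not settle it.

For the shape of the profile, the forecast that the path would run in one stage holds: the path runs in one stage.

Return now to B8 with C6 and C1 on the far side of the saddle point. 100% into the stretch of the path in which the bonds change, the electronic energy at B3LYP-D3(BJ)/def2-SVP in the gas phase stands at 20.8 kcal/mol above the minimum at the reactant end of the path; B8-C6 is 1.57 Å long (bond order 0.88), B8-C1 is 2.57 Å long (0.07). At 100% of that stretch the path is not yet at its end: the energy there lies 14.9 kcal/mol above the minimum at the product end of the path. The step has a reaction energy in electronic energy between the minima at the two ends of the path at B3LYP-D3(BJ)/def2-SVP in the gas phase that comes to 5.9 kcal/mol.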